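Read as drawn, `COC(=O)[C:3](C)=[N+:7]=[N-:1].C1COC([C:6]#[CH:2])O1>>COC(=O)[C@@:3]1(C)[N:7]=[N:1][CH:2]=[C:6]1C1OCCO1` places a methyl group and an ester group on C3 and a five-membered ring with two oxygen atoms on C6, while C2 carries a single hydrogen. The step drawn here, read from left to right, is a 1,3-dipolar cycloaddition of a diazo compound to an alkyne. Partner A is `COC(=O)[C:3](C)=[N+:7]=[N-:1]`, which bears N1, C3 and N7, and partner B is `[CH:2]#[C:6]C1OCCO1`, which bears C2 and C6.

The drawing fixes the pairing of the ends: C3 bonds to the substituted alkyne carbon C6, and the terminal nitrogen N1 bonds to the terminal carbon C2. Two bonds form, C3-C6 and N1-C2. The product ring holds five atoms, and C3 ends up as a quaternary carbon within it. Across the same change, C3-N7 drops to a single bond and C6-C2 drops from a triple to a double bond.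

From the structures one would expect C3 to be the nucleophilic end of the dipole and N1 the electrophilic end. The forecaster reasoned that the alkyne was nearly unactivated. The forecaster judged that the ring beside the new quaternary centre would carry a real cost. The forecaster expected a barrier above that of a reaction with an activated alkyne. The forecaster concluded that C3-C6 would run ahead of N1-C2 since it took nitrogen for the poorer acceptor of the alkyne's electrons, a premise that is probably mistaken, as the terminal nitrogen is the electrophilic end of a diazo compound. The forecaster thought that the groups on C3 and C6 would stretch C3-C6 slightly, but that it would still lead. It expected the shorter distance for C3-C6 and the longer one for N1-C2.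

The discussion now turns to the saddle point itself. By bond order is meant the Wiberg bond order in the IAO basis, by charge the IAO charge, at B3LYP-D3(BJ)/def2-SVP. The calculated structure is s-trans: the carbonyl oxygen of the ester group lies on the side of its bond to C3 away from C3-N7. Its ring of reacting atoms holds five atoms, with lengths of 2.28 Å for C3-C6 and 2.20 Å for N1-C2 at the transition state. The forecast of 2.22 Å for C3-C6 is 0.06 Å shorter than the calculated value and counts as a hit. At the nitrogen end, the forecast of 2.42 Å for N1-C2 is 0.22 Å longer than the calculated value. The forecast that C3-C6 would be the shorter of the two distances does not hold. For comparison, the closed ring has C3-C6 at 1.51 Å at the product end of the path and N1-C2 at 1.43 Å.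

How far has each forming bond come at the saddle point? The bond order of C3-C6 at the transition state, 0.28, and that of N1-C2, 0.31, are about the same. C3-C6 stands at 29% of its change in bond order at the transition state, and N1-C2 stands at 28% of its change in bond order. Concerning the sequence of the two bonds, the blind forecast that C3-C6 would be further along than N1-C2 at the transition state does not hold: at the transition state, C3-C6 and N1-C2 are about equally far along. Within the partners, the same structure has a bond order of 1.24 for C3-N7 at the transition state, a bond order of 2.52 for C6-C2 and a bond order of 2.29 for N7-N1. The transition state is early, and the path runs in one stage.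

Which partner gives up charge on the way there? Partner A has given up 0.08 e of charge at the transition state, and partner B has taken up 0.08 e of charge at the transition state.

How high is the barrier? Energies are given in electronic energy at ωB97M-V/def2-TZVP//B3LYP-D3(BJ)/def2-SVP in the gas phase and a barrier is counted from the complex of the two partners, unless something else is named. One set of structures, the saddle point and the minima on both sides as optimised at B3LYP-D3(BJ)/def2-SVP, gives a barrier in electronic energy above the complex of the two partners in the gas phase of 19.6 kcal/mol at B3LYP-D3(BJ)/def2-SVP, 18.2 kcal/mol at B3LYP-D3(BJ)/6-31G(d), 21.8 kcal/mol at M06-2X/6-311+G(d,p), 22.5 kcal/mol at ωB97X-D/6-311+G(d,p) and 21.5 kcal/mol at ωB97M-V/def2-TZVP. The blind forecast of 16.5 kcal/mol for the barrier in electronic energy above the complex of the two partners at ωB97M-V/def2-TZVP//B3LYP-D3(BJ)/def2-SVP in the gas phase lies 5.0 kcal/mol under the calculated value. A continuum medium can be tried on the same structures: at B3LYP-D3(BJ)/def2-SVP, in electronic energy, the SMD (solvation model based on density) continuum model of acetonitrile in place of the gas phase moves the barrier, counted from the complex of the two partners, by 0.1 kcal/mol: the two values count as about the same. The step ends with a reaction energy of -45.7 kcal/mol at ωB97M-V/def2-TZVP//B3LYP-D3(BJ)/def2-SVP in the gas phase, in electronic energy, between the minima at the two ends of the path.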